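The groups at the reacting atoms can be read straight from the drawing of the step: `O=C1CC[N+:9](=[CH2:6])[N-:7]1.C[Si](C)(C)[C:3]#[CH:4]>>C[Si](C)(C)[C:3]1=[CH:4][N:7]2C(=O)CC[N:9]2[CH2:6]1`.

The step drawn here, read from left to right, is a 1,3-dipolar cycloaddition of an azomethine imine to an alkyne.

What sits at the reacting atoms of the first molecule? C6 is a methylene end, doubly bonded to N9, and N9 carries a formal positive charge. N7 carries a formal negative charge, and a carbonyl group stands right next to it. The ring of this molecule has five atoms, two of them adjacent nitrogens.

What sits at the reacting atoms of the second molecule? It is a terminal alkyne, with a triple bond between C3 and C4. C3 bears the trimethylsilyl group, and C4 bears one hydrogen.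

Which bonds are new on the product side? Two bonds form. C6-C3 joins the methylene end to the carbon that bears the trimethylsilyl group. N7-C4 joins the negatively charged nitrogen to the carbon that bears the hydrogen.

Which bonds are gone? As drawn, no bond breaks outright. C6-N9 drops to a single bond, and C3-C4 drops to a double bond.

What stands on the product side? It is one neutral molecule with no formal charges. Its two five-membered rings share the nitrogen-nitrogen bond, and the new ring holds a carbon-carbon double bond that carries the trimethylsilyl group at one end and the hydrogen at the other.

A single level serves throughout, B3LYP-D3(BJ)/def2-SVP in the gas phase, for geometries and harmonic frequencies too; throughout this class two molecules become one; each reaction energy is the difference between the separate, relaxed molecules of the two sides: what the product side has, less what the reactant side has; free energies are for ideal gases at 298.15 K, each species at 1 atm.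

A correction of +17.6 kcal/mol leads from this step's reaction energy of -56.1 kcal/mol in electronic energy to -38.5 kcal/mol in free energy.

The entropy term alone comes to +14.2 kcal/mol: the product is one molecule where two moved and turned freely, and that motion is now vibration; the rest of the correction, +3.4 kcal/mol, is zero-point energy and thermal enthalpy.

Across all classes, over 22,021 computed steps in which two molecules become one (none larger than 28 non-hydrogen atoms), the middle one of the corrections is +18.1 kcal/mol; four in five stay between +16.1 kcal/mol and +19.7 kcal/mol; where no class is known, add 18.1 kcal/mol to the electronic reaction energy and keep a margin of 2.0 kcal/mol. That margin comes from the classes counted, most of them cycloadditions, and does not hold for every class: many steps that join two molecules add only about 15 kcal/mol.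

Within the class, over 137 counted steps, the correction has its median at +18.1 kcal/mol; +16.6 kcal/mol to +19.4 kcal/mol holds four of five; this step's own correction lies inside that range.

For a further step of the class: add 18.1 kcal/mol to its electronic reaction energy to obtain the one in free energy; margin 1.5 kcal/mol, that range's farthest reach from its median; both margins are on the correction between the two kinds of energy, neither on the level's own error.

On this step the coarser rule gives -38.0 kcal/mol against -38.5 kcal/mol computed: 0.5 kcal/mol apart, inside the coarser rule's margin of 2.0 kcal/mol.

With the class known, -56.1 kcal/mol plus 18.1 kcal/mol comes to -38.0 kcal/mol, which leaves 0.5 kcal/mol to the computed -38.5 kcal/mol, inside the class's margin of 1.5 kcal/mol; the two estimates are equally close. On the same geometries the more reliable ωB97M-V/def2-TZVP gives this step an electronic reaction energy of -53.1 kcal/mol.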